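The forecaster thought first of the trifluoromethyl group on the carbon end of the dipole. The reaction as drawn is `C[N-:1][N+:8]#[C:3]C(F)(F)F.C[C:6](C1CC1)=[CH2:4]>>C[N:1]1[N:8]=[C:3](C(F)(F)F)[CH2:4][C@:6]1(C)C1CC1`. The step drawn here, read from left to right, is a 1,3-dipolar cycloaddition of a nitrile imine to an alkene. Partner A is `C[N-:1][N+:8]#[C:3]C(F)(F)F`, which bears N1, C3 and N8, and partner B is `[CH2:4]=[C:6](C)C1CC1`, which bears C4 and C6.

In partner A the chain runs from the methyl group on N1 through N8 to C3, with a negative formal charge on N1 and a positive one on N8. N8 is triply bonded to C3, and C3 carries the trifluoromethyl group. In partner B a double bond joins C4, an unsubstituted methylene end, to C6, which bears a methyl and a cyclopropyl group. Two bonds form, C3-C4 and N1-C6, and a five-membered ring closes. In the product N8 is doubly bonded to C3, C4 and C6 are joined by a single bond, and C6 is a quaternary stereocentre.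

The forecaster reasoned that the trifluoromethyl group would lower the vacant orbital of partner A and make C3 the electrophilic end. It reasoned that partner B would be electron-rich and would react through C4, because any partial positive charge would then rest on C6 with its two substituents. The forecaster expected this electronic match to keep the barrier down. It expected the building of a quaternary centre at C6 beside the methyl group on N1 to push the N1-C6 contact outward. The forecaster thought that the lost translational and rotational freedom would add to the barrier in free energy. The forecaster concluded that bond formation would not have progressed far at the saddle point, and that the transition state would be early. It also guessed one value for the barrier and one distance for each forming bond.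

The path runs in one stage, through a transition state with a single imaginary frequency of 267i cm-1. Start at the carbon end of the new ring, where the optimised structure has C3-C4 measuring 2.28 Å at the transition state. The forecast of 2.20 Å for C3-C4 proved 0.08 Å too short, which counts as a hit. At the nitrogen end the same structure has N1-C6 measuring 2.69 Å. The forecast of 2.60 Å for N1-C6 proved 0.09 Å too short, which counts as a hit. For scale, the finished ring has C3-C4 measuring 1.50 Å at the product end of the path and N1-C6 measuring 1.50 Å.

Distances alone leave open how much bonding is present at the saddle point. By bond order is meant the Wiberg bond order in the IAO basis, by charge the IAO charge, at B3LYP-D3(BJ)/def2-SVP. In these terms the structure carries a C3-C4 bond order of 0.24 at the transition state and an N1-C6 bond order of 0.12. C3-C4 has covered 24% of the way to its product bond order, and N1-C6 has covered 13% of the way to its product bond order. The two forming bonds have made 18% of their change in bond order on average. The bonds already present in the two partners stand at a C3-N8 bond order of 1.96, a C4-C6 bond order of 1.66 and an N1-N8 bond order of 1.55. The blind forecast that the transition state would be early holds: this is an early transition state.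

The motion across the saddle point can be split between the two contacts: C3-C4 makes up 80% of the stretching of the two forming bonds in the imaginary mode, and N1-C6 makes up 20% of the stretching of the two forming bonds in the imaginary mode. The calculation also assigns a synchronicity of 0.70 at the transition state. Between the two partners, partner B has given up 0.08 e of charge at the transition state, and partner A has taken up 0.08 e of charge at the transition state. Turning to the frontier orbitals of the separate molecules, the gap from the HOMO of partner A to the LUMO of partner B at B3LYP-D3(BJ)/def2-SVP, 7.4 eV, is larger than the gap from the HOMO of partner B to the LUMO of partner A at B3LYP-D3(BJ)/def2-SVP, 5.2 eV.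

Energies come next. What follows is free energy (low modes after Grimme, 1 atm) at ωB97M-V/def2-TZVP on geometries from B3LYP-D3(BJ)/def2-SVP in the gas phase, with each barrier counted from the complex of the two partners, wherever nothing else is named. On the cost of deformation, the electronic distortion energy of partner A at B3LYP-D3(BJ)/def2-SVP in the gas phase, 10.0 kcal/mol, is larger than that of partner B, 3.3 kcal/mol. Against this stands an electronic interaction energy of -12.5 kcal/mol between the two distorted partners at the transition state at B3LYP-D3(BJ)/def2-SVP in the gas phase. For the whole step the calculation gives a reaction energy of -63.3 kcal/mol at ωB97M-V/def2-TZVP//B3LYP-D3(BJ)/def2-SVP in the gas phase, in free energy (low modes after Grimme, 1 atm), between the minima at the two ends of the path. The height of the step comes out as a barrier of 10.6 kcal/mol at ωB97M-V/def2-TZVP//B3LYP-D3(BJ)/def2-SVP in the gas phase, in free energy (low modes after Grimme, 1 atm), above the complex of the two partners. The blind forecast of 18.0 kcal/mol for the barrier in free energy (low modes after Grimme, 1 atm) above the complex of the two partners at ωB97M-V/def2-TZVP//B3LYP-D3(BJ)/def2-SVP in the gas phase proved 7.4 kcal/mol too high.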